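`O=[N+]([O-])c1cccc([C:9]#[N+:4][S-:1])c1.CS[CH:5]=[CH2:2]>>CS[C@H:5]1[C:9](c2cccc([N+](=O)[O-])c2)=[N:4][S:1][CH2:2]1`

`Fc1ccccc1[C:9]#[N+:4][S-:1].CS[CH:5]=[CH2:2]>>CS[C@@H:5]1[C:9](c2ccccc2F)=[N:4][S:1][CH2:2]1`

One class holds both reactions shown: taken from left to right as drawn, either one is a 1,3-dipolar cycloaddition of a nitrile sulfide to an alkene.

One thing changes between the two structures: the aryl group on C9, a phenyl ring bearing a nitro group in the 3-nitrophenyl member and a phenyl ring bearing a fluorine atom in the 2-fluorophenyl member. On the left-hand side of each reaction stand two separate molecules. One is the nitrile sulfide, the chain C9, N4, S1 with the aryl group on C9, a positive formal charge on N4 and a negative one on S1. The other is the alkene, with a methylthio group on C5 and C2 as its methylene end. On the right-hand side stands a single molecule. It contains a five-membered ring of three carbons, one nitrogen and one sulfur. For both members, two bonds form: C9-C5 and S1-C2. No bond is broken outright. C9-N4 is triple on the left-hand side and double on the right-hand side, and C5-C2 drops to a single bond. The formal charges on N4 and S1 are gone on the right-hand side. On both sides the aryl group stands directly on C9, an atom whose bonds change. In the 2-fluorophenyl member, the fluorine sits on the ring carbon next to the one bonded to C9. In the 3-nitrophenyl member, one ring carbon separates the carbon bearing the nitro group from the one bonded to C9.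

Which member has the lower, that is the more negative, reaction energy is said only for differences above 1.0 kcal/mol; the same structures, those optimised at B3LYP-D3(BJ)/def2-SVP, are used at both levels; for both members the reaction energy is taken between the separate, relaxed molecules of the two sides, right-hand side less left-hand side; only the level changes; the reaction energies stay electronic and in the gas phase.

The 3-nitrophenyl member's reaction energy at B3LYP/def2-SVP amounts to -35.6 kcal/mol, the 2-fluorophenyl member's to -33.5 kcal/mol, so that the 3-nitrophenyl member lies 2.1 kcal/mol lower.

The reaction energies at B3LYP-D3(BJ)/def2-SVP are -46.8 kcal/mol (the 3-nitrophenyl member) and -44.6 kcal/mol (the 2-fluorophenyl member): a difference of 2.2 kcal/mol, and the 3-nitrophenyl member lies lower.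

The 2-fluorophenyl member's reaction energy less the 3-nitrophenyl member's equals the energy of an exchange on paper, in which the 2-fluorophenyl member's reaction runs forwards and the 3-nitrophenyl member's backwards.

From B3LYP/def2-SVP to B3LYP-D3(BJ)/def2-SVP, -11.2 kcal/mol is the shift of the 3-nitrophenyl member's reaction energy and -11.1 kcal/mol that of the 2-fluorophenyl member's: the difference goes from +2.1 kcal/mol to +2.2 kcal/mol, a change of 0.1 kcal/mol.

The count for this class covers 1,131 pairs built from 621 reactions: a reaction energy shifts by 10.1 kcal/mol in the median, a difference by 0.9 kcal/mol (sizes only); eight in ten differences change by 1.9 kcal/mol at most; of 879 pairs with a lower member at B3LYP/def2-SVP, that member is still the lower at B3LYP-D3(BJ)/def2-SVP in 792, the other one in 6, and the call is too close in 81; that count includes this pair.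

If a further pair from the class is to be judged, the difference at B3LYP/def2-SVP serves as the estimate at B3LYP-D3(BJ)/def2-SVP, to within 1.9 kcal/mol eight times out of ten; of the 879 ranked pairs the ranking survives in 792; for a single reaction energy the median shift is 10.1 kcal/mol, two times the difference's 0.9 kcal/mol or more; the accuracy of either level is not what these counts test.

Carried over unchanged, this pair's difference would be off by 0.1 kcal/mol, within the 1.9 kcal/mol allowed; the 3-nitrophenyl member stays the lower member, at B3LYP/def2-SVP and at B3LYP-D3(BJ)/def2-SVP.

How often such an estimate holds was counted on some computed cases of the class; for further cases it may hold less often.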